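`C[Si](C)(C)/[CH:4]=[CH:9]/[CH2:1][B:6](Cl)Cl>>C[Si](C)(C)[C@H:4]([CH:9]=[CH2:1])[B:6](Cl)Cl`

`N#Cc1ccc(/[CH:4]=[CH:9]/[CH2:1][B:6](Cl)Cl)cc1>>N#Cc1ccc([C@H:4]([CH:9]=[CH2:1])[B:6](Cl)Cl)cc1`

The two reactions shown share their class: either one, taken from left to right as drawn, is a 1,3-borotropic shift of an allylboron compound.

Both reactions share one frame: a three-carbon chain C1, C9, C4 and a boron atom B6 carrying two chlorines. On the left-hand side of each, B6 is bonded to the methylene end C1, and C9 and C4 are joined by a double bond drawn trans. On the right-hand side of each, B6 is bonded to C4, now a stereocentre, and C1 is the methylene end of a terminal vinyl unit. The new bond is B6-C4, and the bond that is gone is B6-C1. C1-C9 rises to a double bond and C9-C4 drops to a single bond. The one group that is changed is the substituent on C4: it is attached through silicon in the trimethylsilyl member and through a ring carbon in the 4-cyanophenyl member. On both sides this group sits on C4, an atom whose bonds change: at the chain end opposite B6 on the left, and on the carbon that holds B6 on the right. In the 4-cyanophenyl member, the cyano group stands on the ring position para to that attachment, away from the atoms whose bonds change.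

Lower means more negative or less positive, and a lower member is named only where the two differ by more than 1.0 kcal/mol; the four numbers rest on the structures optimised at B3LYP-D3(BJ)/def2-SVP, on which the harmonic frequencies are computed at the same level; the level B3LYP-D3(BJ)/def2-SVP and the gas phase are common to the four reaction energies; a reaction energy is, for both members, the difference between the reactant and the product, each at its lowest located minimum, left-hand side subtracted from right-hand side; zero-point correction means adding, for each molecule, the energy that its harmonic vibrations keep at absolute zero.

In electronic energy, -5.6 kcal/mol is computed as the reaction energy of the trimethylsilyl member, 6.4 kcal/mol as that of the 4-cyanophenyl member; the difference comes to 12.0 kcal/mol, and the lower value belongs to the trimethylsilyl member.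

Taken in the zero-point-corrected energy, the reaction energy is -5.4 kcal/mol in the trimethylsilyl member's case and 6.1 kcal/mol in the 4-cyanophenyl member's; the trimethylsilyl member's reaction energy is the lower of the two, by 11.5 kcal/mol.

The 4-cyanophenyl member's reaction energy less the trimethylsilyl member's equals the energy of an exchange on paper, in which the 4-cyanophenyl member's reaction runs forwards and the trimethylsilyl member's backwards.

The shifts from electronic energy to the zero-point-corrected energy are +0.2 kcal/mol (the trimethylsilyl member) and -0.3 kcal/mol (the 4-cyanophenyl member): the difference goes from +12.0 kcal/mol to +11.5 kcal/mol, a change of 0.5 kcal/mol.

The count for this class covers 88 pairs built from 89 reactions: signs aside, the median is 0.2 kcal/mol for a reaction energy's shift and 0.4 kcal/mol for a difference's change, and 0.6 kcal/mol bounds the change in eight pairs out of ten; for the 69 pairs that can be ranked in electronic energy, the ranking in the zero-point-corrected energy is the same in 69, reversed in none and too close to call in none; this pair is part of that count.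

For a pair of the class that was not counted, the difference in electronic energy serves as the estimate in the zero-point-corrected energy, to within 0.6 kcal/mol eight times out of ten; the ranking is kept in 69 of 69 ranked pairs; here the difference is no steadier than a single reaction energy, whose median shift is 0.2 kcal/mol against 0.4 kcal/mol; the accuracy of the harmonic treatment is not what these counts test.

This pair: a change of 0.5 kcal/mol in the difference, within the 0.6 kcal/mol that covers eight pairs in ten; the trimethylsilyl member stays the lower member, in electronic energy and in the zero-point-corrected energy.

How often such an estimate holds was counted on some computed cases of the class; for further cases it may hold less often.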